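How high is the barrier of the step below, and by how much does that number differ from one level of theory to the next?

In `C1CC([C@@H:5]2[CH:8]=[N:1][CH2:6]2)C1>>C1CC(/[CH:5]=[CH:8]/[N:1]=[CH2:6])C1`, C5 carries the cyclobutyl group and one hydrogen, C8 carries one hydrogen and is doubly bonded to N1, and C6 is a methylene group joined to N1 and to C5. The atoms C5, C8, N1 and C6 make up a four-membered ring in the reactant. The cyclobutyl ring is drawn unchanged on both sides, and on the right the cyclobutyl group still stands on C5, now at the end of an open chain that runs through C8 and N1 to C6. Reading across the arrow, C5-C6 breaks. C5-C8 rises to a double bond, N1-C6 rises to a double bond, and C8-N1 drops to a single bond.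

The step drawn here, read from left to right, is a four-electron ring opening of a 1-azetine.

The saddle point of this step and the minima on both sides were optimised at B3LYP-D3(BJ)/def2-SVP in the gas phase, and every other level here is a single point on those structures. How high is the step at the level of its geometry? What do the other levels give for the same saddle point? What do they give for the two sides of the reaction? By how much does each barrier differ from the one at the geometry's own level?

Energies are given in electronic energy at B3LYP-D3(BJ)/def2-SVP in the gas phase, unless something else is named, and a barrier is counted from the reactant at its lowest located minimum. For the opening of the ring, the calculation finds a barrier in electronic energy above the reactant at its lowest located minimum at B3LYP-D3(BJ)/def2-SVP in the gas phase that comes to 32.4 kcal/mol. The first single point yields a barrier in electronic energy above the reactant at its lowest located minimum at B3LYP/def2-SVP//B3LYP-D3(BJ)/def2-SVP in the gas phase that comes to 31.6 kcal/mol. Two further single points stand on the same saddle point and the same minima. One of them returns a barrier in electronic energy above the reactant at its lowest located minimum at M06-2X/def2-TZVP//B3LYP-D3(BJ)/def2-SVP in the gas phase that comes to 34.9 kcal/mol. The other arrives at a barrier in electronic energy above the reactant at its lowest located minimum at PBE0-D3(BJ)/def2-TZVP//B3LYP-D3(BJ)/def2-SVP in the gas phase that comes to 33.9 kcal/mol.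

Now the two sides of the step, the ring and the open chain. At the level of the geometry, the calculation gives a reaction energy of -10.0 kcal/mol in electronic energy between the separate, relaxed molecules of the two sides at B3LYP-D3(BJ)/def2-SVP in the gas phase. The first single point yields a reaction energy of -11.6 kcal/mol in electronic energy between the separate, relaxed molecules of the two sides at B3LYP/def2-SVP//B3LYP-D3(BJ)/def2-SVP in the gas phase. The second returns a reaction energy of -7.1 kcal/mol in electronic energy between the separate, relaxed molecules of the two sides at M06-2X/def2-TZVP//B3LYP-D3(BJ)/def2-SVP in the gas phase. The third arrives at a reaction energy of -5.6 kcal/mol in electronic energy between the separate, relaxed molecules of the two sides at PBE0-D3(BJ)/def2-TZVP//B3LYP-D3(BJ)/def2-SVP in the gas phase.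

What remains is the size of each difference in the barrier, taken in the same order of levels. Going from B3LYP-D3(BJ)/def2-SVP to B3LYP/def2-SVP//B3LYP-D3(BJ)/def2-SVP, in electronic energy in the gas phase, moves the barrier, counted from the reactant at its lowest located minimum, by 0.9 kcal/mol, which counts as about the same. For the second single point, going from B3LYP-D3(BJ)/def2-SVP to M06-2X/def2-TZVP//B3LYP-D3(BJ)/def2-SVP, in electronic energy in the gas phase, raises the barrier, counted from the reactant at its lowest located minimum, by 2.4 kcal/mol. For the third, going from B3LYP-D3(BJ)/def2-SVP to PBE0-D3(BJ)/def2-TZVP//B3LYP-D3(BJ)/def2-SVP, in electronic energy in the gas phase, raises the barrier, counted from the reactant at its lowest located minimum, by 1.4 kcal/mol.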